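`C[C:7](C(F)(F)F)=[CH2:1].Fc1c(F)c(F)c([C:5](=[O:9])[O:8][OH:10])c(F)c1F>>C[C@@:7]1(C(F)(F)F)[CH2:1][O:10]1.Fc1c(F)c(F)c([C:5]([OH:9])=[O:8])c(F)c1F`

`C[C:7](CO)=[CH2:1].Fc1c(F)c(F)c([C:5](=[O:9])[O:8][OH:10])c(F)c1F>>C[C@:7]1(CO)[CH2:1][O:10]1.Fc1c(F)c(F)c([C:5]([OH:9])=[O:8])c(F)c1F`

The two reactions drawn here belong to one class: read from left to right, each is an epoxidation of an alkene by a peracid (the Prilezhaev reaction).

One thing differs between the two drawings: the group on C7. The trifluoromethyl member has a trifluoromethyl group there, three fluorines on one carbon. The hydroxymethyl member has a hydroxymethyl group there, a methylene carrying a hydroxyl. C7 is one of the two alkene carbons and forms a new bond to oxygen, so the changed group sits directly on a reacting atom. Everything else is shared. C7 also bears a methyl group, and C1 is the unsubstituted methylene end of the alkene. The oxidant in both is pentafluoroperoxybenzoic acid: a ring with five fluorines holds C5, which is double-bonded to O9 and single-bonded to O8. O8 is linked to O10 through the peroxide bond, and O10 carries H10.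

Bond changes, the same for both members: C1-O10 and C7-O10 form, closing a three-membered ring of C1, C7 and O10. C1-C7 drops to a single bond. O10-O8 breaks and O10-H10 breaks, while H10-O9 forms. C5-O9 drops to a single bond and O8-C5 rises to a double bond. Products: an epoxide with the methyl and the varied group both on C7, plus pentafluorobenzoic acid, with O8 as its carbonyl oxygen and O9 as its hydroxyl oxygen.

The numbers compared are electronic energies in the gas phase; no lower barrier is named where the two lie within 1.0 kcal/mol; no structure is optimised anew for either level: the geometries are those of B3LYP-D3(BJ)/def2-SVP; for either member a barrier is the height above the separated molecules.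

The barriers at M06-2X/def2-TZVP are 28.1 kcal/mol for the trifluoromethyl member and 20.0 kcal/mol for the hydroxymethyl member; between the two lies a gap of 8.1 kcal/mol, the hydroxymethyl member being the lower.

The trifluoromethyl member's barrier stands at 23.7 kcal/mol and the hydroxymethyl member's at 16.0 kcal/mol at ωB97M-V/def2-TZVP; the hydroxymethyl member's is the lower by 7.7 kcal/mol.

From M06-2X/def2-TZVP to ωB97M-V/def2-TZVP the trifluoromethyl member's barrier moves by -4.4 kcal/mol and the hydroxymethyl member's by -4.0 kcal/mol; with its sign, as the hydroxymethyl member's barrier less the trifluoromethyl member's, the gap reads -8.1 kcal/mol and then -7.7 kcal/mol: a move of 0.4 kcal/mol.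

With 570 pairs of 412 reactions of this class counted, the median size of a barrier's move is 4.1 kcal/mol, that of a gap's move 0.2 kcal/mol; 0.5 kcal/mol or less is the move of eight gaps in ten; among the 443 pairs with a called gap at M06-2X/def2-TZVP the order is the same at ωB97M-V/def2-TZVP for 422, the other way round for none and too close to call for 21; this pair is one of those counted.

Turning to a further pair of the class, what the gap is at M06-2X/def2-TZVP serves as the estimate at ωB97M-V/def2-TZVP, and eight of ten stay within 0.5 kcal/mol of that; a single barrier is another matter: its median move, 4.1 kcal/mol, is at least twice the gap's, 0.2 kcal/mol; these numbers are on the change of level alone, not on how true either level is.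

For this pair the gap's move is 0.4 kcal/mol: within the 0.5 kcal/mol that covers eight cases of ten; the pair's order holds: the hydroxymethyl member has the lower barrier at M06-2X/def2-TZVP and at ωB97M-V/def2-TZVP.

How often such an estimate holds was counted on some computed cases of the class; for further cases it may hold less often.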